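The step as drawn is `O=[N+]([O-])[C@@H]1[C@@H](C2CC2)[C@H:4]2[C:8](=O)[O:3][C@@H:5]1[CH:7]=[CH:1]2>>O=[C:8]=[O:3].O=[N+]([O-])[C@@H]1[C@@H](C2CC2)[CH:4]=[CH:1][CH:7]=[CH:5]1`. C4 and C5 are the two bridgeheads of the bicycle, and three bridges of two atoms each join them. One bridge is made of C8 and O3, the carbonyl carbon and the ring oxygen of a cyclic ester, with C8 bonded to C4 and O3 bonded to C5. A second bridge is the double bond between C1 and C7, with C1 bonded to C4 and C7 bonded to C5. The third bridge holds two unlabelled carbons, bonded to each other. The one bonded to C4 carries the cyclopropyl group, and the one bonded to C5 carries the nitro group. Each of these groups therefore stands next to a bridgehead and on no reacting atom itself.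

As drawn, from left to right, this step is a retro-Diels-Alder loss of carbon dioxide from the bicyclic adduct of a 2-pyrone and an alkene.

Two bonds break, C4-C8 and C5-O3. C8 and O3 leave the bicycle as carbon dioxide, in which O3-C8 rises to a double bond. In the other product, C4-C1 and C7-C5 each rise to a double bond, and C1-C7 drops to a single bond. The nitro and cyclopropyl groups stay on their two carbons.

Read every energy as electronic energy at B3LYP-D3(BJ)/def2-SVP in the gas phase unless the sentence names something else, and every barrier as measured from the minimum at the reactant end of the path. For the bonds, charges are IAO charges and bond orders are Wiberg bond orders in the IAO basis. The two to watch along the path are C4-C8 and C5-O3. At 1% of the stretch of the path in which the bonds change the electronic energy at B3LYP-D3(BJ)/def2-SVP in the gas phase is 9.6 kcal/mol above the minimum at the reactant end of the path, with C4-C8 at 1.52 Å (bond order 0.93), C5-O3 at 1.61 Å (0.82).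

Where does the transition state lie? The transition state lies at 50% of the stretch of the path in which the bonds change.

How high does it stand? The calculation gives a 32.4 kcal/mol barrier at B3LYP-D3(BJ)/def2-SVP in the gas phase, in electronic energy, above the minimum at the reactant end of the path, and beside it stands a 39.7 kcal/mol barrier at ωB97M-V/def2-TZVP//B3LYP-D3(BJ)/def2-SVP in the gas phase, in electronic energy, above the minimum at the reactant end of the path.

How far have the two breaking bonds come at that saddle point? At the transition state the two breaking bonds stand, on average, at 53% of their change in bond order; under 40% counts as early and over 60% as late, so it is central; the per cent of the stretch measures something else, the place on the way.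

Do C4-C8 and C5-O3 change together or one after the other? Along the path C5-O3 changes before C4-C8. Along the path the bonds change in one stage.

Which of the two stands further along at the transition state? At the transition state, C5-O3 is further along than C4-C8.

Where does each bond reach the midpoint of its change? C5-O3 reaches half of its change at 38% of the stretch of the path in which the bonds change, and C4-C8 reaches half of its change at 58% of that stretch.

On the other side of the barrier, C4-C8 and C5-O3 are again the bonds to read. At 99% of the stretch of the path in which the bonds change the electronic energy at B3LYP-D3(BJ)/def2-SVP in the gas phase is 10.7 kcal/mol above the minimum at the reactant end of the path, with C4-C8 at 2.39 Å (bond order 0.08), C5-O3 at 2.48 Å (0.02). The point at 99% of that stretch is not the path's end: its energy stands 19.9 kcal/mol above the minimum at the product end of the path. The step comes out with a reaction energy of -9.2 kcal/mol at B3LYP-D3(BJ)/def2-SVP in the gas phase, in electronic energy, between the minima at the two ends of the path.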